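Let us start with what is drawn on the board. One partner, `[O-:4][N+:5]#[C:2]C1CC1`, is a linear chain of three reacting atoms: C2, which carries a cyclopropyl ring, then N5 with a formal positive charge, then O4 with a formal negative charge. The other partner, `O=C/[CH:1]=[CH:7]/Cl`, is an alkene: C1 carries the aldehyde group and C7 carries the chlorine. In the product `O=C[C@H:1]1[O:4][N:5]=[C:2](C2CC2)[C@@H:7]1Cl` we find the new bonds C2-C7 and O4-C1. The ring of the product has five members, with the aldehyde on the carbon next to oxygen and the chlorine on the carbon next to C2. At the transition state the reacting atoms form a ring of five atoms, and the aldehyde's carbonyl group is s-cis to the reacting C1-C7 double bond.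

What would one say about the energies from the drawing alone? The forecaster reasoned that the aldehyde and the chlorine both lower the empty orbital of the alkene, and it reasoned that this keeps the climb moderate. It also expected the cyclopropyl group and the chlorine to meet at the forming carbon-carbon bond, which should add something to the climb. For the reaction energy, the forecaster argued that two pi bonds are traded for two sigma bonds, so a large release should follow. The forecaster thought that the lost conjugation between aldehyde and alkene would trim that release.

Now we need a convention: what follows is electronic energy at ωB97M-V/def2-TZVP on geometries from B3LYP-D3(BJ)/def2-SVP in the gas phase wherever nothing else is named, with each barrier counted from the separated molecules. For this saddle point we write down a barrier of 10.6 kcal/mol in electronic energy above the separated molecules at ωB97M-V/def2-TZVP//B3LYP-D3(BJ)/def2-SVP in the gas phase. On the climb, then, the blind forecast of 14.5 kcal/mol for the barrier in electronic energy above the separated molecules at ωB97M-V/def2-TZVP//B3LYP-D3(BJ)/def2-SVP in the gas phase lies 3.9 kcal/mol over the calculated value. The other side of the arrow comes out as a reaction energy of -46.0 kcal/mol in electronic energy between the separate, relaxed molecules of the two sides at ωB97M-V/def2-TZVP//B3LYP-D3(BJ)/def2-SVP in the gas phase. The blind forecast of -44.0 kcal/mol for the reaction energy in electronic energy between the separate, relaxed molecules of the two sides at ωB97M-V/def2-TZVP//B3LYP-D3(BJ)/def2-SVP in the gas phase lies 2.0 kcal/mol over the calculated value and counts as a hit.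

The same saddle point can be quoted in other kinds of energy, and we walk through them in turn. As the opening move, going from electronic energy to electronic energy with zero-point energy at B3LYP-D3(BJ)/def2-SVP in the gas phase raises the barrier, counted from the separated molecules, by 1.1 kcal/mol. Next, going from electronic energy to enthalpy at B3LYP-D3(BJ)/def2-SVP in the gas phase moves the barrier, counted from the separated molecules, by 0.4 kcal/mol, which counts as about the same. With the thermal terms all in, we arrive at a barrier of 24.6 kcal/mol in free energy (harmonic, 1 atm) above the separated molecules at ωB97M-V/def2-TZVP//B3LYP-D3(BJ)/def2-SVP in the gas phase. Treating the low modes differently, we get a barrier of 25.2 kcal/mol in free energy (low modes after Grimme, 1 atm) above the separated molecules at ωB97M-V/def2-TZVP//B3LYP-D3(BJ)/def2-SVP in the gas phase. The standard state of a free energy names the concentration or pressure at which every species is counted, and for dissolved species the convention is one mole per litre. In that state we have a barrier of 22.7 kcal/mol in free energy (harmonic, 1 M) above the separated molecules at ωB97M-V/def2-TZVP//B3LYP-D3(BJ)/def2-SVP in the gas phase.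

Finally we keep the geometries and change the level: with the saddle point and the minima on both sides kept as optimised at B3LYP-D3(BJ)/def2-SVP, the barrier in electronic energy above the separated molecules in the gas phase comes to 5.3 kcal/mol at B3LYP-D3(BJ)/def2-SVP, 8.9 kcal/mol at PBE0-D3(BJ)/def2-TZVP, 11.4 kcal/mol at ωB97X-D/6-311+G(d,p), 9.2 kcal/mol at ωB97X-D/def2-SVP and 10.6 kcal/mol at ωB97M-V/def2-TZVP.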